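How high is the climb when this amine meets this bromide, and where along the path does the transition state lie?

Good question, and the drawing is the place to start. Here is the reaction with its reacting atoms labelled: `CCC[N:4](C)C.C[CH2:8][Br:2]>>CCC[N+:4](C)(C)[CH2:8]C.[Br-:2]`. N4 carries two methyl groups and a propyl group. C8 is a methylene carbon bonded to a methyl group and to Br2. On the right of the arrow N4 bears a positive charge and four carbon groups, and Br2 stands alone as bromide. So N4-C8 forms and C8-Br2 breaks. As drawn, from left to right, this step is a Menshutkin reaction (an amine with an alkyl halide).

Before any number, let us hear a forecaster who saw only the structures. The forecaster expected N4 to attack C8 from the back side with Br2 leaving. The forecaster pictured one single saddle with no intermediate and no hidden shoulder on the path. It reasoned that a tertiary amine attacking a primary bromide in a polar medium would meet a barrier typical of such a pair. The forecaster expected C8-Br2 to change before N4-C8, since bromide should be a good leaving group and the amine a moderate nucleophile. It judged that the transition state would be central, roughly midway between the two ends.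

Now walk along the path with the calculation. The level is B3LYP-D3(BJ)/ma-def2-SVP (with p functions on hydrogen) in a conductor-like polarizable continuum model of acetonitrile and the energies are given in electronic energy, unless something else is named; a barrier is counted from the complex of the two partners; the geometries were optimised in that medium too. The charges are IAO charges and the bond orders are of Wiberg's kind, in the IAO basis. Keep your eye on N4, C8 and Br2: at 3% of the stretch of the path in which the bonds change the electronic energy at B3LYP-D3(BJ)/ma-def2-SVP (with p functions on hydrogen) in a conductor-like polarizable continuum model of acetonitrile is 2.8 kcal/mol above the complex of the two partners, with N4-C8 at 2.70 Å (bond order 0.05), C8-Br2 at 2.11 Å (0.86).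

Where does the transition state lie? The transition state lies at 38% of the stretch of the path in which the bonds change. The blind forecast that the transition state would be central does not hold: judged by how far the bond changes have come, the transition state is early.

How high is that saddle? The calculation gives a 7.9 kcal/mol barrier in electronic energy above the complex of the two partners at B3LYP-D3(BJ)/ma-def2-SVP (with p functions on hydrogen) in a conductor-like polarizable continuum model of acetonitrile. Beside it stands a 12.9 kcal/mol barrier in electronic energy above the complex of the two partners at ωB97M-V/def2-TZVP//B3LYP-D3(BJ)/ma-def2-SVP (with p functions on hydrogen) in a conductor-like polarizable continuum model of acetonitrile. The blind forecast of 22.0 kcal/mol for the barrier in electronic energy above the complex of the two partners at B3LYP-D3(BJ)/ma-def2-SVP (with p functions on hydrogen) in a conductor-like polarizable continuum model of acetonitrile was 14.1 kcal/mol too high.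

As for the sequence of the two bond changes, the blind forecast that C8-Br2 would change before N4-C8 along the path stays open: the calculation does not settle it. As to the profile of the whole climb, the forecast that the path would run in one stage holds: the path runs in one stage.

Then come back to N4-C8 and C8-Br2: at 98% of the stretch of the path in which the bonds change the electronic energy at B3LYP-D3(BJ)/ma-def2-SVP (with p functions on hydrogen) in a conductor-like polarizable continuum model of acetonitrile is 15.9 kcal/mol below the complex of the two partners, with N4-C8 at 1.67 Å (bond order 0.84), C8-Br2 at 2.97 Å (0.04). At 98% of that stretch the path is not yet at its end: the energy there lies 14.8 kcal/mol above the minimum at the product end of the path. The calculation finds a reaction energy in electronic energy between the minima at the two ends of the path at B3LYP-D3(BJ)/ma-def2-SVP (with p functions on hydrogen) in a conductor-like polarizable continuum model of acetonitrile that comes to -30.7 kcal/mol.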